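In `C[C:1](C#N)=[N+:5]=[N-:7].C[CH:2]=[S:6]>>C[C@@:1]1(C#N)[N:5]=[N:7][C@H:2](C)[S:6]1`, the reacting carbon C1 carries a methyl group and a cyano group and is bonded to N5, which bears the formal positive charge; N7, at the end of the chain, bears the formal negative charge. On the other molecule, C2 carries a methyl group and a hydrogen and is double-bonded to S6. The step drawn here, read from left to right, is a 1,3-dipolar cycloaddition of a diazo compound to a thiocarbonyl group. Partner A is `C[C:1](C#N)=[N+:5]=[N-:7]`, which bears C1, N5 and N7, and partner B is `C[CH:2]=[S:6]`, which bears C2 and S6.

The drawn structures require two new bonds, C1-S6 and N7-C2, and the product is a five-membered ring. C1-N5 drops to a single bond, and S6-C2 drops to a single bond. Several questions are open at this point. How long are the new contacts at the transition state, and how far has each new bond come? Which partner gives electrons? What does each partner pay to reach its shape at the saddle point, how high is the climb, and where does the step end?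

The path runs in one stage, and at its transition state the reacting atoms form a ring of five atoms. The optimised structure shows 2.50 Å for C1-S6 and 2.17 Å for N7-C2 at the transition state. The finished ring has a C1-S6 distance of 1.85 Å at the product end of the path and an N7-C2 distance of 1.47 Å. Bond orders are Wiberg bond orders in the IAO basis and charges are IAO charges, at B3LYP-D3(BJ)/def2-SVP. For the new bonds, the bond order of C1-S6 at the transition state, 0.30, and that of N7-C2, 0.34, are about the same. N7-C2 and C1-S6 are about equally far along at the transition state. For the three bonds of the old framework the calculation finds a bond order of 1.24 for C1-N5 at the transition state, a bond order of 1.55 for S6-C2 and a bond order of 2.28 for N5-N7. On the position of this point along the path, the two forming bonds have made 31% of their change in bond order on average, and the saddle point is early.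

The frontier orbitals address the question of electron flow: the gap from the HOMO of partner B to the LUMO of partner A at B3LYP-D3(BJ)/def2-SVP, 3.6 eV, is smaller than the gap from the HOMO of partner A to the LUMO of partner B at B3LYP-D3(BJ)/def2-SVP, 4.6 eV. Energies enter next. The setting, unless another is named: free energy (low modes after Grimme, 1 atm), ωB97M-V/def2-TZVP//B3LYP-D3(BJ)/def2-SVP, the gas phase, with a barrier measured from the separated molecules. The cost of bending comes from the two partners taken apart at their saddle-point shapes, and here the calculation finds that the electronic distortion energy of partner A at B3LYP-D3(BJ)/def2-SVP in the gas phase, 15.4 kcal/mol, is larger than that of partner B, 4.4 kcal/mol. Attraction between the bent partners then completes the balance: the 15.4 kcal/mol of electronic energy to distort partner A, the 4.4 kcal/mol of electronic energy to distort partner B and the electronic interaction energy of -17.5 kcal/mol between them add up to the barrier of 2.3 kcal/mol in electronic energy above the separated molecules at B3LYP-D3(BJ)/def2-SVP in the gas phase. Turning to free energy, the calculation gives a barrier of 20.4 kcal/mol at ωB97M-V/def2-TZVP//B3LYP-D3(BJ)/def2-SVP in the gas phase, in free energy (low modes after Grimme, 1 atm), above the separated molecules. The step ends, in the calculation, with a -17.0 kcal/mol reaction energy at ωB97M-V/def2-TZVP//B3LYP-D3(BJ)/def2-SVP in the gas phase, in free energy (low modes after Grimme, 1 atm), between the separate, relaxed molecules of the two sides.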